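`CCC/[C:2](C)=[S+:6]/[O-:8].C[C:7]#[CH:1]`

C2 of `CCC/[C:2](C)=[S+:6]/[O-:8]` carries a propyl and a methyl group and is double-bonded to S6. S6 in turn bears O8, with the positive formal charge on S6 and the negative one on O8. The alkyne `C[C:7]#[CH:1]` has a triple bond between C1, the terminal carbon with its hydrogen, and C7, which bears a methyl group.

Which atoms can join? C2 and O8 are the two ends of the first molecule, and each must find a carbon of the triple bond. Either way a ring of five atoms closes, made of C2, S6, O8, C1 and C7. On the path called substituted carbon at carbon, the new bonds are C2-C7 and O8-C1: `CCC/[C:2](C)=[S+:6]/[O-:8].C[C:7]#[CH:1]>>CCC[C@@:2]1(C)[S:6][O:8][CH:1]=[C:7]1C`. On the path called substituted carbon at oxygen, the new bonds are C2-C1 and O8-C7: `CCC/[C:2](C)=[S+:6]/[O-:8].C[C:7]#[CH:1]>>CCC[C@:2]1(C)[S:6][O:8][C:7](C)=[CH:1]1`. On both paths C2-S6 drops to a single bond and C1-C7 drops from a triple to a double bond. C7 with its methyl group ends up bonded to C2 on one path and to O8 on the other.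

What should the structures alone suggest? The forecaster reasoned that joining C2 to C7 would push the alkyne's methyl group towards the propyl and methyl groups on C2. The forecaster argued that the frontier orbitals should overlap best with C2 on C1 and O8 on C7. The forecaster expected that the path with C2-C1 and O8-C7 would have the lower barrier. The forecaster thought that a substituent as small as a methyl group would keep the gap within bounds, and it guessed a figure for that gap.

Unless something else is named, an energy here is an electronic energy at ωB97M-V/def2-TZVP on geometries from B3LYP-D3(BJ)/def2-SVP in the gas phase, and a barrier is counted from the separated molecules. As to the pairing of the atoms, the blind forecast that the substituted carbon at oxygen path would have the lower barrier holds: the barrier in electronic energy above the separated molecules at ωB97M-V/def2-TZVP//B3LYP-D3(BJ)/def2-SVP in the gas phase on the substituted carbon at oxygen path, 24.1 kcal/mol, is lower than that on the substituted carbon at carbon path, 27.8 kcal/mol. The blind forecast of 3.0 kcal/mol for the gap by which the substituted carbon at oxygen path would lie below the other, both barriers taken in electronic energy above the separated molecules at ωB97M-V/def2-TZVP//B3LYP-D3(BJ)/def2-SVP in the gas phase, came out 0.7 kcal/mol too small, which counts as a hit.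

In the calculation, the barrier in electronic energy above the separated molecules at ωB97M-V/def2-TZVP//B3LYP-D3(BJ)/def2-SVP in the gas phase of the substituted carbon at oxygen path lies 3.7 kcal/mol below that of the substituted carbon at carbon path. The substituted carbon at oxygen path is favoured over the substituted carbon at carbon path, of the paths computed.

What do the two saddle points look like? Bond orders are Wiberg bond orders in the IAO basis, at B3LYP-D3(BJ)/def2-SVP. Start with the pairing of C2 and C7, where the optimised structure shows lengths of 2.30 Å for C2-C7 and 2.06 Å for O8-C1 at the transition state of the substituted carbon at carbon path. In bond order, C2-C7 stands at 33% of its change in bond order, and O8-C1 stands at 31% of its change in bond order. C2-C7 and O8-C1 are about equally far along at the transition state of the substituted carbon at carbon path.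

Now the pairing of C2 and C1, where the saddle point has lengths of 2.15 Å for C2-C1 and 2.28 Å for O8-C7 at the transition state of the substituted carbon at oxygen path. In bond order, C2-C1 stands at 37% of its change in bond order, and O8-C7 stands at 23% of its change in bond order. For the position of these saddle points between reactants and products, the transition state is early in both paths.

Two further questions remain. How do the barriers read at the level used for the geometries? The barrier in electronic energy above the separated molecules at B3LYP-D3(BJ)/def2-SVP in the gas phase on the substituted carbon at carbon path, 18.0 kcal/mol, is higher than that on the substituted carbon at oxygen path, 14.8 kcal/mol. And what of the two rings themselves? Between the two sides of each reaction, the reaction energy in electronic energy between the separate, relaxed molecules of the two sides at ωB97M-V/def2-TZVP//B3LYP-D3(BJ)/def2-SVP in the gas phase on the substituted carbon at carbon path, -45.9 kcal/mol, is higher than that on the substituted carbon at oxygen path, -49.0 kcal/mol.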